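`F[C:5]([CH:7]=[CH2:6])=[CH2:3].O=C1OCC[C:4]1=[CH2:2]`

Look at the two structures with me and put yourself in the place of somebody who has nothing else. The forecaster's first thought was that the four conjugated carbons C3, C5, C7 and C6 should add across the exocyclic double bond of the lactone and close a ring. The forecaster reasoned that the carbonyl group next to C4 would polarise that double bond, so that the outer methylene carbon C2 should be the natural partner of a diene end. It expected the contact between C6 and C2 to be the tighter of the two at the saddle point. What about the other end? The forecaster argued that C4 would end up with four carbon neighbours, and it thought that a bond to such a carbon should cost extra effort and stay the longer one. On the height of the climb, the forecaster judged that a carbonyl-bearing methylene should react readily, and it assumed that fluorine would disturb the diene only mildly. It also thought that electronic energies in a small basis, counted from separated molecules, would tend to be on the low side. Finally, the forecaster concluded that the saddle point should come early, since it expected both new bonds to be long there and the conjugated system to be mostly intact.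

Now to the bookkeeping that you can read off the drawings. The reaction is `F[C:5]([CH:7]=[CH2:6])=[CH2:3].O=C1OCC[C:4]1=[CH2:2]>>O=C1OCC[C@@:4]12[CH2:3][C:5](F)=[CH:7][CH2:6][CH2:2]2`. To fix the names, partner A is `[CH2:6]=[CH:7][C:5](=[CH2:3])F`, which bears C3, C5, C6 and C7, and partner B is `[CH2:2]=[C:4]1CCOC1=O`, which bears C2 and C4. Two bonds form, C6-C2 and C3-C4. The middle bond C7-C5 rises to a double bond. C6-C7 drops to a single bond, C5-C3 drops to a single bond, and C2-C4 drops to a single bond. The reacting atoms make a ring of six at the transition state, and the approach is endo. C4 belongs to the lactone ring as well, so the product is a spiro compound.

How close have the ends come at the saddle point? Take the methylene end of the lactone: the optimised structure has C6-C2 at 2.08 Å at the transition state. The forecast of 2.15 Å for C6-C2 is 0.07 Å longer than the calculated value and counts as a hit. Then turn to the spiro carbon, where you find C3-C4 at 2.50 Å. On this second distance, the forecast of 2.45 Å for C3-C4 is 0.05 Å shorter than the calculated value and counts as a hit. For scale, the finished ring has C6-C2 at 1.53 Å at the product end of the path and C3-C4 at 1.55 Å.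

Lengths are one measure; how much bonding is there? A word on definitions: charges are IAO charges and bond orders are Wiberg bond orders in the IAO basis, at B3LYP-D3(BJ)/def2-SVP. By that measure C6-C2 has covered 45% of the way to its product bond order at the transition state, and C3-C4 has covered 26% of the way to its product bond order. The old double bonds of the diene show a C6-C7 bond order of 1.46 and a C5-C3 bond order of 1.51. Averaged over the new bonds, the two forming bonds have made 35% of their change in bond order on average. Where does that place the saddle point on the path? The blind forecast that the transition state would be early holds: this is an early transition state.

Does charge move between the molecules? In the computed structure partner A has given up 0.07 e of charge at the transition state. The orbital energies go with that direction, because the gap from the HOMO of partner A to the LUMO of partner B at B3LYP-D3(BJ)/def2-SVP, 5.1 eV, is smaller than the gap from the HOMO of partner B to the LUMO of partner A at B3LYP-D3(BJ)/def2-SVP, 6.2 eV.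

That leaves the energy, and you need the convention: barriers are counted from the separated molecules; unless something else is named they are given in electronic energy, in the gas phase, at ωB97X-D/def2-SVP//B3LYP-D3(BJ)/def2-SVP. What does it cost to bend each molecule into its shape at the saddle point? Here the electronic distortion energy of partner B at B3LYP-D3(BJ)/def2-SVP in the gas phase, 10.4 kcal/mol, is smaller than that of partner A, 19.3 kcal/mol. Against that cost stands an electronic interaction energy of -16.8 kcal/mol between the two distorted partners at the transition state at B3LYP-D3(BJ)/def2-SVP in the gas phase. At the level of the geometry the calculation gives a barrier of 13.0 kcal/mol in electronic energy above the separated molecules at B3LYP-D3(BJ)/def2-SVP in the gas phase. Across the whole step you get a reaction energy of -54.9 kcal/mol in electronic energy between the separate, relaxed molecules of the two sides at ωB97X-D/def2-SVP//B3LYP-D3(BJ)/def2-SVP in the gas phase. How high is the climb at the level that was asked about? The result is a barrier of 17.0 kcal/mol in electronic energy above the separated molecules at ωB97X-D/def2-SVP//B3LYP-D3(BJ)/def2-SVP in the gas phase. As for the height, the blind forecast of 16.0 kcal/mol for the barrier in electronic energy above the separated molecules at ωB97X-D/def2-SVP//B3LYP-D3(BJ)/def2-SVP in the gas phase lies 1.0 kcal/mol under the calculated value and counts as a hit. With the geometries unchanged, a better level, ωB97M-V/def2-TZVP, gives this step a barrier of 20.0 kcal/mol and a reaction energy of -48.1 kcal/mol.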